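A: Start with the five-membered ring of `O=C[C:8]1=[CH:7][C@@H:5](c2ccccc2)[S:9](=O)(=O)[CH2:6]1`. S9 sits between C5 and C6 and carries two oxygens, C5 bears a phenyl group, C6 is a bare methylene, and C8 bears the formyl group.

B: And the step as drawn?

A: It runs `O=C[C:8]1=[CH:7][C@@H:5](c2ccccc2)[S:9](=O)(=O)[CH2:6]1>>O=C[C:8](/[CH:7]=[CH:5]\c1ccccc1)=[CH2:6].O=[S:9]=O`. The step drawn here, read from left to right, is a cheletropic loss of sulfur dioxide from a 3-sulfolene to a diene.

B: Which bonds change?

A: C5-S9 and C6-S9 break, so S9 leaves with its two oxygens. C5-C7 and C8-C6 each rise to a double bond, and C7-C8 drops to a single bond.

B: What would one expect from the structures alone?

A: The forecaster reasoned that the phenyl group at C5 would spread out a developing radical or partial charge. C6 would have no such help. It expected C5-S9 to lengthen first and C6-S9 to give way only after the transition state.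

B: One stage or two, then?

A: The forecaster pictured a path in two stages, with C5-S9 cleavage first and the release of sulfur dioxide by C6-S9 second. The transition state should sit midway between reactant and products in geometry.

B: And the height of the climb?

A: The forecaster argued that the phenyl group and the conjugating formyl group would trim the barrier of an unsubstituted sulfolene.

B: Now the calculation. What are its conventions?

A: For the energies, barriers are counted from the minimum at the reactant end of the path; unless something else is named they are given in electronic energy, in the gas phase, at B3LYP-D3(BJ)/def2-SVP. For the bonds, the bond orders are of Wiberg's kind, in the IAO basis and the charges are IAO charges.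

B: Where does the transition state lie?

A: The transition state lies at 56% of the stretch of the path in which the bonds change. On its location, the blind forecast that the transition state would be central holds: judged by how far the bond changes have come, the transition state is central. Take C5-S9 and C6-S9: 56% into the stretch of the path in which the bonds change, the electronic energy at B3LYP-D3(BJ)/def2-SVP in the gas phase stands at 18.5 kcal/mol above the minimum at the reactant end of the path; C5-S9 is 2.56 Å long (bond order 0.21), C6-S9 is 2.23 Å long (0.39).

B: How high is that point?

A: The saddle point has a barrier in electronic energy above the minimum at the reactant end of the path at B3LYP-D3(BJ)/def2-SVP in the gas phase that comes to 18.5 kcal/mol. Beside it stands a barrier in electronic energy above the minimum at the reactant end of the path at ωB97M-V/def2-TZVP//B3LYP-D3(BJ)/def2-SVP in the gas phase that comes to 34.1 kcal/mol. The blind forecast of 29.0 kcal/mol for the barrier in electronic energy above the minimum at the reactant end of the path at B3LYP-D3(BJ)/def2-SVP in the gas phase lies 10.5 kcal/mol over the calculated value.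

B: Do C5-S9 and C6-S9 change together or one after the other?

A: C5-S9 reaches half of its change at 39% of the stretch of the path in which the bonds change, and C6-S9 reaches half of its change at 57% of that stretch. As to the sequence, the blind forecast that C5-S9 would change before C6-S9 along the path has the numbers leaning its way: they put C5-S9 ahead, though not by enough on every measure for a firm call. The forecast that the path would run in two stages does not hold: the path has a single stage.

B: What do C5-S9 and C6-S9 look like on the far side of the saddle point?

A: 98% into the stretch of the path in which the bonds change, the electronic energy at B3LYP-D3(BJ)/def2-SVP in the gas phase stands at 10.0 kcal/mol above the minimum at the reactant end of the path; C5-S9 is 2.93 Å long (bond order 0.04), C6-S9 is 2.76 Å long (0.07). The point at 98% of that stretch is not the path's end: its energy stands 6.6 kcal/mol above the minimum at the product end of the path. The calculation gives a reaction energy in electronic energy between the minima at the two ends of the path at B3LYP-D3(BJ)/def2-SVP in the gas phase that comes to 3.4 kcal/mol. This step's reaction energy is better taken from ωB97M-V/def2-TZVP, which on the same geometries gives +15.3 kcal/mol.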